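What happens, bond by bond, when this bicyclic compound reacts, and how high is the climb?

Let us start with the drawing: `C[C:2]1=[CH:8][C@@:10]2(CO)[N:6]=[N:9][C@@H:5]1[N:1]=[N:3]2>>C[c:2]1[cH:5][n:9][n:6][c:10](CO)[cH:8]1.[N:1]#[N:3]`. The hydroxymethyl group sits on C10, which is also bonded to N3, N6 and C8. C5 bears a hydrogen and is bonded to N1, N9 and C2. The methyl group sits on C2, right next to C5. Three bridges link C10 and C5: one runs through C8 and C2, one through N6 and N9, and one through N3 and N1, and each of them holds a double bond. Two bonds break, C10-N3 and N1-C5, and the atoms N1 and N3 leave as `N#N`. What stays behind is the six-membered ring of `Cc1cnnc(CO)c1`, with the methyl group and the hydroxymethyl group still on it. As drawn, from left to right, this step is a retro-Diels-Alder loss of dinitrogen from the bicyclic adduct of an azine and an alkyne.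

Now think as someone who has only the drawing in hand. From these structures one would expect a very strong driving force, with a new triple bond and an aromatic ring to be gained. The forecaster reasoned that such a driving force should bring the transition state early and keep the barrier low. It reasoned that the two bonds would break in a single stage, with no intermediate on the way. The forecaster judged that C10, the fully substituted carbon, should carry the partial charge or radical character of a stretching bond better than C5, so C10-N3 should lengthen ahead of N1-C5.

We can now follow the path, starting from the reactant end. The setting, unless another is named: electronic energy, B3LYP-D3(BJ)/def2-SVP, the gas phase, with a barrier measured from the minimum at the reactant end of the path. Charges are IAO charges and bond orders are Wiberg bond orders in the IAO basis.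

Take the two bonds that hold the bridge, C10-N3 and N1-C5: 14% of the way along the stretch of the path in which the bonds change, the electronic energy at B3LYP-D3(BJ)/def2-SVP in the gas phase lies 1.3 kcal/mol above the minimum at the reactant end of the path; C10-N3 measures 1.69 Å (bond order 0.69), N1-C5 measures 1.68 Å (0.72). Where does the transition state lie? The transition state is reached at 14% of the stretch of the path in which the bonds change. And judged by the bond changes? The blind forecast that the transition state would be early holds: judged by how far the bond changes have come at the transition state, 23% on average (under 40% early, over 60% late), the transition state is early; the per cent of the stretch says where it lies on the way, which is another measure.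

How high is the climb? The calculation gives a 2.3 kcal/mol barrier at ωB97M-V/def2-TZVP//B3LYP-D3(BJ)/def2-SVP in the gas phase, in electronic energy, above the minimum at the reactant end of the path. Beside it stands a 1.3 kcal/mol barrier at B3LYP-D3(BJ)/def2-SVP in the gas phase, in electronic energy, above the minimum at the reactant end of the path. The blind forecast of 12.0 kcal/mol for the barrier in electronic energy above the minimum at the reactant end of the path at B3LYP-D3(BJ)/def2-SVP in the gas phase proved 10.7 kcal/mol too high.

Do C10-N3 and N1-C5 change one after the other, or side by side? The blind forecast that C10-N3 would change before N1-C5 along the path does not hold: along the path C10-N3 and N1-C5 change together. At the transition state, C10-N3 and N1-C5 are about equally far along. Along the way, C10-N3 is half changed at 32% of the stretch of the path in which the bonds change, and N1-C5 is half changed at 33% of that stretch.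

How many stages does the path have? The blind forecast that the path would run in one stage holds: the path has a single stage.

Now look again at N1 and N3, the two atoms of the departing dinitrogen, and at their bonds to C5 and C10: 99% of the way along the stretch of the path in which the bonds change, the electronic energy at B3LYP-D3(BJ)/def2-SVP in the gas phase lies 45.7 kcal/mol below the minimum at the reactant end of the path; C10-N3 measures 2.43 Å (bond order 0.05), N1-C5 measures 2.48 Å (0.05). The point at 99% of that stretch is not the path's end: its energy stands 16.6 kcal/mol above the minimum at the product end of the path. The step has a reaction energy of -62.3 kcal/mol at B3LYP-D3(BJ)/def2-SVP in the gas phase, in electronic energy, between the minima at the two ends of the path.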